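`C[CH2:8][C:6](O)(O)[CH2:4][CH:7]=O`

Student: How high is the barrier when this dihydroxy aldehyde splits into two pieces with its ethyl group changing partners, and which of the bonds C8-C7 and C4-C7 is further along at the transition state?

The problem as it is set concerns `C[CH2:8][C:6](O)(O)[CH2:4][CH:7]=O>>O[C:6](O)=[CH2:4].C[CH2:8][CH:7]=O`. How high is the barrier of this step, and which of C8-C7 and C4-C7 is further along at the transition state? On the convention: barriers are counted from the reactant as the data set optimised it on its own; unless something else is named they are given in electronic energy, in the gas phase, at B3LYP-D3/TZVP. The energies are the RGD1 data set's own, at B3LYP-D3/TZVP; the set assigned the saddle point to this reaction with a trained classifier and reports no path followed from it at a DFT level; bond orders and charges are ours, at B3LYP-D3(BJ)/def2-SVP on the data set's geometries.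

Let us read the structures. In the reactant `C[CH2:8][C:6](O)(O)[CH2:4][CH:7]=O`, C6 bears two hydroxyl groups, the ethyl carbon C8 and the methylene carbon C4. C4 in turn holds the aldehyde carbon C7. On the product side there are two molecules, `O[C:6](O)=[CH2:4]` and `C[CH2:8][CH:7]=O`. Setting the two pictures side by side tells which bonds change. C6-C8 breaks. C4-C7 breaks. C8-C7 forms, so the ethyl group sits on the aldehyde carbon in the product. C6-C4 rises to a double bond. The four carbons C8, C6, C4 and C7 close a ring of four atoms at the saddle point.

What would one expect for the height? The forecaster reasoned that a four-centre shift of an alkyl group is electronically disfavoured, so the barrier should be large. It reasoned that the two hydroxyl groups on C6 would help that carbon to give up C8. It thought that the carbonyl group would make C7 attract the ethyl carbon, so the barrier should come out somewhat relieved. For the geometry, the forecaster pictured C8 held between its old and its new partner by two long, weak bonds. It expected the distance to the old partner to be the longer of the two.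

For the height, the calculation gives a barrier of 80.8 kcal/mol in electronic energy at B3LYP-D3/TZVP in the gas phase (above the reactant as the data set optimised it on its own). Set against that, the blind forecast of 65.0 kcal/mol for the barrier in electronic energy at B3LYP-D3/TZVP in the gas phase (above the reactant as the data set optimised it on its own) came out 15.8 kcal/mol too low. The two sides themselves differ by a reaction energy of 30.0 kcal/mol in electronic energy at B3LYP-D3/TZVP in the gas phase (between the molecules of the two sides, each as the data set optimised it on its own). For the way back the calculation gives a 50.8 kcal/mol reverse barrier in electronic energy at B3LYP-D3/TZVP in the gas phase (above the separate products, each as the data set optimised it on its own).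

Now the geometry of the four-membered ring. The calculation gives 2.00 Å for C8-C7 and 2.46 Å for C6-C8 and 1.57 Å for C4-C7 at the transition state. On the new bond, the forecast of 2.15 Å for C8-C7 came out 0.15 Å too long, which counts as a hit. On the bond from C6 to the ethyl carbon, the forecast of 2.25 Å for C6-C8 came out 0.21 Å too short.

How far has each bond come? One note on terms is needed here: bond orders are Wiberg bond orders in the IAO basis and charges are IAO charges, at B3LYP-D3(BJ)/def2-SVP on the data set's geometries. The calculation finds that C8-C7 has made 52% of its change in bond order at the transition state, and that C4-C7 has made 13% of its change in bond order. The third bond can be asked about as well: C6-C8 has made 80% of its change in bond order. The bond that holds the aldehyde carbon to C4 is described by C4-C7 with a bond order of 0.87, and its neighbour in the ring by C6-C4 with a bond order of 1.05. The charges tell where the electrons sit in this ring: the calculation gives a charge of -0.41 e on C8 and a charge of 0.52 e on C6.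

The answer: a barrier of 80.8 kcal/mol in electronic energy at B3LYP-D3/TZVP in the gas phase (above the reactant as the data set optimised it on its own); C8-C7 further along than C4-C7 at the transition state.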